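Bonds to make and break in `CC(=O)[C:9]1=[CH:5][C@H:4](c2ccccc2)[N:3]=[N:2][CH2:8]1>>CC(=O)[C:9](/[CH:5]=[CH:4]/c1ccccc1)=[CH2:8].[N:3]#[N:2]`: C4-N3 and C8-N2 break, and no bond forms between atoms that were apart. The step drawn here, read from left to right, is a retro-Diels-Alder loss of dinitrogen from a 3,6-dihydropyridazine to a diene. The left side is one molecule, a six-membered ring made up of C9, C5, C4, N3, N2 and C8, with a double bond between N2 and N3 and another between C5 and C9. The right side is two molecules: an open-chain diene and dinitrogen. Losing C4-N3 and C8-N2 opens the ring at both of its carbons that hold nitrogen and releases N2 and N3 as one unit, with no substituent on either atom. In the drawing, C4-C5 rises to a double bond. C9-C8 also rises to a double bond. C5-C9 drops to a single bond. N2-N3 rises to a triple bond. Now the substituents at the reacting atoms. The phenyl group sits on C4, which also bears one hydrogen and is drawn as a stereocentre on the left. On the right, C4 belongs to a double bond drawn trans, with the phenyl group on C4 and C9 on C5 as the groups across it. C8 is a ring methylene on the left and a terminal methylene on the right, with no substituent in either drawing. The acetyl group sits on C9, the ring carbon directly bonded to C8. For both reaction energies the reactant side's energy is taken off the product side's: a difference between the separate, relaxed molecules of the two sides; the class is one in which one molecule becomes two; energies, geometries and harmonic frequencies alike come from B3LYP-D3(BJ)/def2-SVP, gas phase; 298.15 K, every species an ideal gas at 1 atm. This step's reaction energy: -34.2 kcal/mol in electronic energy, -49.3 kcal/mol in free energy; the correction is -15.1 kcal/mol. By itself the entropy term is -12.9 kcal/mol: each of the two products has translation and rotation of its own, where the one reactant had a single share; zero-point energy and thermal enthalpy make up the other -2.2 kcal/mol of the correction. Over 8,144 computed steps of every class in which one molecule becomes two (up to 24 non-hydrogen atoms), the median of the corrections is -15.1 kcal/mol and four in five fall between -17.1 kcal/mol and -13.3 kcal/mol; for a similar step of a class not counted here: take 15.1 kcal/mol off its electronic reaction energy; margin 2.0 kcal/mol. The margin is too narrow for some kinds of splitting, though, which take off about 18 kcal/mol. Among 345 counted steps of this class the median correction is -14.8 kcal/mol; -15.4 kcal/mol to -14.1 kcal/mol holds four in five; this step's own correction lies inside that range. With the class known, take 14.8 kcal/mol off a further step's electronic reaction energy to get the one in free energy, with a margin of 0.7 kcal/mol (how far that range reaches from its median); the margins told here describe the correction's spread, not the reaction energy's accuracy. On this step the rule by the count of molecules gives -49.3 kcal/mol, which is the computed value to the tenth. By the class's median, -34.2 kcal/mol less 14.8 kcal/mol, the estimate for this step is -49.0 kcal/mol: a gap of 0.3 kcal/mol to the computed -49.3 kcal/mol, inside the class's margin of 0.7 kcal/mol; on this step the rule by the count of molecules is the closer of the two.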